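`C[C:8]1(C)[CH2:1][C:2](=O)[N:7]1c1ccc([N+](=O)[O-])cc1`

Start with the groups at the reacting atoms: C8 carries two methyl groups, C1 is a methylene, C2 is the carbonyl carbon of the amide, and N7 bears a para-nitrophenyl group. The step as drawn: `C[C:8]1(C)[CH2:1][C:2](=O)[N:7]1c1ccc([N+](=O)[O-])cc1>>C[C:8](C)=[CH2:1].O=[N+]([O-])c1ccc([N:7]=[C:2]=O)cc1`.

As drawn, from left to right, this step is a [2+2] cycloreversion of a beta-lactam to an alkene and an isocyanate.

On the left stands one molecule, `C[C:8]1(C)[CH2:1][C:2](=O)[N:7]1c1ccc([N+](=O)[O-])cc1`, whose ring has four atoms, three carbons and a nitrogen, with the amide unit inside that ring. On the right stand two molecules: `[CH2:1]=[C:8](C)C`, which is isobutene, and `O=[C:2]=[N:7]c1ccc([N+](=O)[O-])cc1`, which is para-nitrophenyl isocyanate. C1-C2 breaks and C8-N7 breaks; these two ring bonds share no atom. No bond joins a new pair of atoms. What is new on the product side lies in the two remaining ring bonds: C1-C8 rises to a double bond, and N7-C2 rises to a double bond. The atoms divide by pairs, with C1 and C8 in the alkene and N7 and C2 in the isocyanate. The alkene is unsymmetrical as drawn: both methyl groups stand on its C8 end, and its C1 end carries hydrogens alone. In the isocyanate the aryl ring is attached at N7, and the carbonyl oxygen is attached at C2. The nitro group stands para to N7 on that aryl ring, drawn with a positive nitrogen and one negative oxygen.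

The geometries, the harmonic frequencies and the energies all come from one level, B3LYP-D3(BJ)/def2-SVP in the gas phase; the class is one in which one molecule becomes two; each reaction energy is the difference between the separate, relaxed molecules of the two sides: what the product side has, less what the reactant side has; free energies are for ideal gases at 298.15 K, each species at 1 atm; the entropy term of a correction is minus that temperature times the change of entropy, so a loss of entropy gives it a plus sign.

The electronic reaction energy of this step, 22.1 kcal/mol, becomes 4.7 kcal/mol in free energy: the correction amounts to -17.4 kcal/mol.

Where one molecule moved and turned freely there are two, and some vibration has become free motion: the entropy term alone comes to -14.6 kcal/mol; what is left of the correction, -2.8 kcal/mol, is zero-point energy and thermal enthalpy.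

Leaving the class aside and counting all 8,900 computed steps in which one molecule becomes two, none larger than 27 non-hydrogen atoms, the correction has a median of -15.2 kcal/mol, and four in five lie between -17.1 kcal/mol and -13.4 kcal/mol; so the rule by the count of molecules reads, for a step of no known class: its electronic reaction energy less 15.2 kcal/mol, with 1.9 kcal/mol as the margin. The margin is too narrow for some kinds of splitting, though, which take off about 18 kcal/mol.

The 46 steps counted for this class have their median correction at -16.8 kcal/mol, and four in five of the corrections lie between -17.9 kcal/mol and -16.2 kcal/mol; the step told here stands inside that range.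

To estimate the reaction energy in free energy of a further step of this class, take 16.8 kcal/mol off its electronic reaction energy and allow a margin of 1.1 kcal/mol, that range's farthest reach from its median, which covers at least four in five of the counted steps; the two margins come from how far the corrections scatter; the error of the level itself is in neither.

Here the rule by the count of molecules yields 6.9 kcal/mol and the calculation 4.7 kcal/mol: a gap of 2.2 kcal/mol, outside that rule's margin of 1.9 kcal/mol.

The class's rule yields 22.1 kcal/mol less 16.8 kcal/mol, that is 5.3 kcal/mol, and leaves 0.6 kcal/mol to the computed 4.7 kcal/mol: inside the class's margin of 1.1 kcal/mol; the nearer estimate is the class's.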